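The propyl member is drawn as `CCC[C:9]#[N+:5][CH-:10][C:4]1=[C:7]([CH3:2])CCC1>>CCC/[CH:9]=[N:5]/[CH:10]=[C:4]1/CCC[C:7]1=[CH2:2]` and the cyclopropyl member as `C1C[C:7]([CH3:2])=[C:4]([CH-:10][N+:5]#[C:9]C2CC2)C1>>C1C[C:7](=[CH2:2])/[C:4](=[CH:10]\[N:5]=[CH:9]\C2CC2)C1`. Each of the two reactions drawn here, read from left to right, is a [1,6] shift of hydrogen from a methyl group, cis to the dipole on the far carbon of the vinyl group, to the nitrile carbon of a C-vinyl nitrile ylide, giving a 2-azatriene.

The single change between the two structures is the group on C9: an open chain of three carbons in the propyl member, and a three-membered carbon ring joined through one of its carbons in the cyclopropyl member. All other atoms of the two reactants are the same. Each reactant contains a five-membered carbon ring with one double bond. C4 and C7 are the ring atoms of that double bond. C7 bears the methyl group, whose carbon is C2, and H2 is one of its hydrogens. C4 bears C10, which carries one hydrogen and the formal negative charge. C10 is bonded to N5, which carries the formal positive charge and is triply bonded to C9. In the reaction, the H2-C9 bond forms and the H2-C2 bond breaks. C2-C7 rises to a double bond, C7-C4 drops to a single bond, and C4-C10 rises to a double bond. The varied group therefore stands directly on an atom that gains a bond. Each product is neutral and keeps the five-membered ring, with C2 as an exocyclic methylene end on C7. C10 links C4 through N5 to C9, which is doubly bonded to N5 and bears the former H2 and the varied group.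

All barriers here are electronic energies from one level, B3LYP-D3(BJ)/def2-SVP; the energies in both media rest on the geometries optimised in the gas phase; two barriers that lie 1.0 kcal/mol or less apart count as too close to call; the two barriers have the same kind of zero: the reactant at its lowest located minimum. In the gas phase, the propyl member has a barrier of 14.1 kcal/mol and the cyclopropyl member one of 15.1 kcal/mol, a gap of 1.0 kcal/mol: too close to call. In a conductor-like polarizable continuum model of acetonitrile the barrier is 15.2 kcal/mol for the propyl member and 16.4 kcal/mol for the cyclopropyl member: the two lie 1.2 kcal/mol apart, and the propyl member has the lower barrier. The barriers move by +1.1 kcal/mol for the propyl member and by +1.3 kcal/mol for the cyclopropyl member between the gas phase and the conductor-like model of acetonitrile; taken as the cyclopropyl member's barrier less the propyl member's, the gap is +1.0 kcal/mol in the gas phase and +1.2 kcal/mol in the conductor-like model of acetonitrile, a move of 0.2 kcal/mol. With 123 pairs of 113 reactions of this class counted, barriers move by 1.1 kcal/mol in the median, gaps by 0.2 kcal/mol, each taken without its sign; in eight of ten pairs the gap moves by 0.6 kcal/mol at most; of the 40 pairs with a called gap in the gas phase the order is the same in the conductor-like model of acetonitrile for 33, the other way round for none and too close to call for 7; this pair is among those counted. When a further pair of the class is taken up, the gap in the gas phase stands for the gap in the conductor-like model of acetonitrile, give or take 0.6 kcal/mol in eight cases of ten; a single barrier is another matter: its median move, 1.1 kcal/mol, is at least twice the gap's, 0.2 kcal/mol; how true the continuum model is lies outside these numbers. The gap of this pair moves by 0.2 kcal/mol, which lies within the 0.6 kcal/mol that covers eight cases of ten; the order of the two is too close to call in the gas phase and called in the conductor-like model of acetonitrile, with the propyl member the lower.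

How often such an estimate holds was counted on some computed cases of the class; for further cases it may hold less often.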